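`Fc1ccc([C:7]#[N+:8][O-:6])cc1.C[C:2]#[C:4]C>>C[c:2]1[c:7](-c2ccc(F)cc2)[n:8][o:6][c:4]1C`

`Clc1ccccc1[C:7]#[N+:8][O-:6].C[C:2]#[C:4]C>>C[c:2]1[c:7](-c2ccccc2Cl)[n:8][o:6][c:4]1C`

The two reactions shown share their class: either one, taken from left to right as drawn, is a 1,3-dipolar cycloaddition of a nitrile oxide to an alkyne.

The single change between the 4-fluorophenyl member and the 2-chlorophenyl member is the group on C7: a 4-fluorophenyl group in the former, a 2-chlorophenyl group in the latter. On each left-hand side stand two molecules. One is the nitrile oxide, with C7 triple-bonded to N8, which carries the formal positive charge, and N8 bonded to O6, which carries the formal negative charge. The other is the alkyne, with the triple bond C2-C4 and a methyl group on each of C2 and C4. On each right-hand side stands one molecule, a five-membered ring of C2, C7, N8, O6 and C4 with no formal charges. The bonds C7-C2 and O6-C4 are new there. The triple bonds C7-N8 and C2-C4 are gone; each of these atom pairs is joined by a ring double bond as the right-hand side is written. In both members the changed group stands directly on C7, an atom whose bonds change, on the left-hand side and on the right-hand side alike. Its halogen stands further off: fluorine on the ring carbon opposite the one bonded to C7, chlorine on the ring carbon next to that one.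

Two reaction energies within 1.0 kcal/mol of each other are too close to call; otherwise the more negative one is named as the lower; for both members the reaction energy is taken between the separate, relaxed molecules of the two sides, right-hand side less left-hand side; neither the kind of energy nor the medium changes: each number is an electronic reaction energy in the gas phase; the same structures, those optimised at B3LYP-D3(BJ)/def2-SVP, are used at both levels.

The 4-fluorophenyl member has a reaction energy of -70.8 kcal/mol at B3LYP/def2-SVP, the 2-chlorophenyl member one of -69.5 kcal/mol; the two differ by 1.3 kcal/mol, with the 4-fluorophenyl member the lower.

Taken at B3LYP-D3(BJ)/def2-SVP, the reaction energy is -78.3 kcal/mol in the 4-fluorophenyl member's case and -77.7 kcal/mol in the 2-chlorophenyl member's; neither is named as the lower, since 0.6 kcal/mol is too close to call.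

Subtracting the 4-fluorophenyl member's reaction energy from the 2-chlorophenyl member's gives the energy of a formal exchange: the 2-chlorophenyl member's reaction forwards, the 4-fluorophenyl member's backwards.

The 4-fluorophenyl member's reaction energy shifts by -7.5 kcal/mol between B3LYP/def2-SVP and B3LYP-D3(BJ)/def2-SVP; the 2-chlorophenyl member's shifts by -8.2 kcal/mol; the difference between the two changes by 0.7 kcal/mol, from +1.3 kcal/mol to +0.6 kcal/mol.

The count for this class covers 245 pairs built from 172 reactions: one reaction energy shifts by 6.4 kcal/mol and a pair's difference by 0.4 kcal/mol (median sizes); in eight pairs out of ten the difference changes by 0.9 kcal/mol at most; a lower member can be named at B3LYP/def2-SVP in 162 pairs: at B3LYP-D3(BJ)/def2-SVP the same member is lower in 144, the other in none, and the call is too close in 18; the pairs counted for the class include this pair.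

For one more pair from the class, carry the difference at B3LYP/def2-SVP over unchanged; eight times out of ten the difference at B3LYP-D3(BJ)/def2-SVP lies within 0.9 kcal/mol of that; the ranking is kept in 144 of 162 ranked pairs; one reaction energy alone shifts by 6.4 kcal/mol in the median, at least double the 0.4 kcal/mol of a difference; the 0.9 kcal/mol reflects how the differences scatter, not how accurate either level is.

The rule, applied to this pair, misses by 0.7 kcal/mol, within the 0.9 kcal/mol allowed; the ranking that can be given at B3LYP/def2-SVP, with the 4-fluorophenyl member lower, is too close to call at B3LYP-D3(BJ)/def2-SVP.

How often such an estimate holds was counted on some computed cases of the class; for further cases it may hold less often.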